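We begin with what the forecaster could see: the structures, the bonds that change, the level, the medium and the question asked. What it could not see was any number of the calculation. So let us put the same drawing on the board, with its labels, and stand where it stood: `CC[CH:4]=[C:2]=O.CC(F)=[C:8]=[O:5]>>CC[C@H:4]1[C:2](=O)[O:5]/[C:8]1=C(\C)F`.

As drawn, from left to right, this step is a [2+2] cycloaddition of two ketenes to a 4-alkylidene beta-lactone (the diketene type).

Partner A is `CC[CH:4]=[C:2]=O`, which bears C2 and C4, and partner B is `CC(F)=[C:8]=[O:5]`, which bears O5 and C8.

Let us read the drawing slowly before anyone reaches for an energy. The drawn product holds a four-membered ring. Two new bonds form, C4-C8 and C2-O5. C4-C2 drops to a single bond, and C8-O5 drops to a single bond. C4 keeps its ethyl group, C2 keeps its carbonyl oxygen, and C8 ends up with an exocyclic double bond to the carbon that bears the methyl group and the fluorine.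

From these structures alone, what would one say? The forecaster expected an uneven pairing of the two ketenes. The forecaster reasoned that C4 should be the nucleophilic end of partner A, its density raised by the ethyl group. The forecaster judged C8 to be the most electrophilic site on the board, made more so by the fluorine next to it. It concluded that C4-C8 should form first and should be close to a stretched single bond at the transition state. The forecaster expected C2-O5 to be still long at that point. It reasoned that O5 would become a useful donor only once negative charge had gathered on partner B, and it reasoned, mistakenly, that C2 would become electrophilic only once partner A had given up density, when in fact a ketene's central carbon is electrophilic from the start. On the height of the climb, the forecaster reasoned that the pair would have to pay for bending two linear cumulenes and for building a four-membered ring. It thought that the pairing of a nucleophilic carbon with a fluorine-activated one would lower that cost. The forecaster concluded that the transition state should be central, because C4-C8 would be largely formed while C2-O5 would only be starting.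

Now we open the calculation, and we take the carbon-carbon bond to begin with. The optimised structure has a C4-C8 distance of 1.64 Å at the transition state. The forecast of 1.95 Å for C4-C8 was 0.31 Å too long. The path ends with a C4-C8 distance of 1.51 Å at the product end of the path.

Over on the oxygen side, the other new bond comes out with a C2-O5 distance of 2.55 Å at the transition state, and the forecast of 2.45 Å for C2-O5 was 0.10 Å too short, which counts as a hit. For this bond the path finishes with a C2-O5 distance of 1.39 Å at the product end of the path.

Distances alone leave us wanting a second measure. Bond orders are Wiberg bond orders in the IAO basis and charges are IAO charges, at B3LYP-D3(BJ)/def2-SVP. For the pair of new bonds we have a C4-C8 bond order of 0.72 at the transition state beside a C2-O5 bond order of 0.12. The two drawn double bonds stand at a C4-C2 bond order of 1.18 and a C8-O5 bond order of 1.45. C4-C8 has covered 73% of the way to its product bond order, and C2-O5 has covered 12% of the way to its product bond order. The two forming bonds have made 43% of their change in bond order on average. The blind forecast that the transition state would be central holds: the saddle point is central.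

Let us write the charges on the board, each atom at two places on the path. Partner A starts with -0.36 e on C4 at the reactant end of the path and comes to -0.19 e on C4 at the transition state. Its other reacting atom has 0.42 e on C2 at the reactant end of the path and then 0.53 e on C2 at the transition state. Partner B starts with 0.37 e on C8 at the reactant end of the path and comes to 0.23 e on C8 at the transition state. Its oxygen has -0.26 e on O5 at the reactant end of the path and then -0.56 e on O5 at the transition state.

The frontier orbitals of the separate molecules go up next to them. Partner A has the HOMO of partner A at -6.3 eV at B3LYP-D3(BJ)/def2-SVP and the LUMO of partner A at -1.0 eV at B3LYP-D3(BJ)/def2-SVP. Partner B has the HOMO of partner B at -6.2 eV at B3LYP-D3(BJ)/def2-SVP and the LUMO of partner B at -1.9 eV at B3LYP-D3(BJ)/def2-SVP. The gap from the HOMO of partner A to the LUMO of partner B at B3LYP-D3(BJ)/def2-SVP, 4.3 eV, is smaller than the gap from the HOMO of partner B to the LUMO of partner A at B3LYP-D3(BJ)/def2-SVP, 5.2 eV.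

Now energy enters the discussion. The level is ωB97M-V/def2-TZVP//B3LYP-D3(BJ)/def2-SVP in the gas phase and the energies are given in electronic energy, unless something else is named; a barrier is counted from the separated molecules. We start with what it costs to bend the two molecules into shape. The electronic distortion energy of partner B at B3LYP-D3(BJ)/def2-SVP in the gas phase, 28.9 kcal/mol, is larger than that of partner A, 12.1 kcal/mol. Against that stands an electronic interaction energy of -35.7 kcal/mol between the two distorted partners at the transition state at B3LYP-D3(BJ)/def2-SVP in the gas phase. The 12.1 kcal/mol of electronic energy to distort partner A, the 28.9 kcal/mol of electronic energy to distort partner B and the electronic interaction energy of -35.7 kcal/mol between them add up to the barrier of 5.3 kcal/mol in electronic energy above the separated molecules at B3LYP-D3(BJ)/def2-SVP in the gas phase.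

Across the whole step we have a reaction energy in electronic energy between the separate, relaxed molecules of the two sides at ωB97M-V/def2-TZVP//B3LYP-D3(BJ)/def2-SVP in the gas phase that comes to -44.9 kcal/mol.

That leaves the question of how high the climb is. With the saddle point and the minima on both sides kept as optimised at B3LYP-D3(BJ)/def2-SVP, the barrier in electronic energy above the separated molecules in the gas phase comes to 5.3 kcal/mol at B3LYP-D3(BJ)/def2-SVP, 9.5 kcal/mol at B3LYP/6-31G(d), 8.3 kcal/mol at B3LYP-D3(BJ)/def2-TZVP, 7.0 kcal/mol at ωB97X-D/def2-SVP and 8.2 kcal/mol at ωB97M-V/def2-TZVP. The blind forecast of 24.0 kcal/mol for the barrier in electronic energy above the separated molecules at ωB97M-V/def2-TZVP//B3LYP-D3(BJ)/def2-SVP in the gas phase was 15.8 kcal/mol too high.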